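The reactant carries an aryl ring on sulfur, with a methoxy group meta to the sulfur, and a methyl group on one alkyne carbon: `COc1cccc([S@@:6](=O)[O:8][CH2:3][C:5]#[C:9]C)c1>>COc1cccc([S:6](=O)([C:9](C)=[C:5]=[CH2:3])=[O:8])c1`. As drawn, from left to right, this step is a [2,3] rearrangement of a propargyl sulfinate to an allenyl sulfone. In the reactant, S6 is drawn with a defined configuration and bears the aryl ring, one doubly bonded oxygen and the singly bonded oxygen O8. O8 links S6 to the methylene carbon C3, which bears two hydrogens and is joined to the alkyne carbon C5. C5 is triply bonded to C9, the alkyne carbon that bears the methyl group. S6 and C9 are linked in the reactant only through the chain of O8, C3 and C5. The step breaks C3-O8 and forms a new bond, C9-S6. At the saddle point the reacting atoms S6, O8, C3, C5 and C9 form a ring of five atoms. In the product, O8-S6 has risen to a double bond, and S6 is a sulfone sulfur bearing two doubly bonded oxygens, the aryl ring and C9. C5-C3 has risen to a double bond, and C9-C5, triple in the reactant, is a double bond in the product. C5 stands between these two double bonds as the central allene carbon and bears no hydrogen. C9 bears the methyl group and the sulfonyl sulfur, and C3 is a terminal methylene. Counted from the reactant at its lowest located minimum: electronic energies, gas phase, geometries from B3LYP-D3(BJ)/def2-SVP throughout. At M06-2X/def2-TZVP this step's barrier is 31.2 kcal/mol, at ωB97M-V/def2-TZVP 28.1 kcal/mol: a move by -3.1 kcal/mol. The median move among 85 steps of its class computed alike is -2.7 kcal/mol; eight of ten are found in the span from -3.8 kcal/mol to -1.9 kcal/mol: this step lies inside that span. The barrier at ωB97M-V/def2-TZVP of a next step computed alike is estimated by its barrier at M06-2X/def2-TZVP with the class's median added, give or take 1.1 kcal/mol: among the steps counted the allowance covered eight of ten or more. With nothing added this step's barriers at M06-2X/def2-TZVP and at ωB97M-V/def2-TZVP lie 3.1 kcal/mol apart; the sum with the median is 28.5 kcal/mol, 0.4 kcal/mol the distance left: within the allowance. The 85 steps counted do not include this step.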